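`C[C@:4]12[N:6]=[N:7][C@H:1]([N:8]=[N:2]1)[C:5](CO)=[CH:3]2`

When C4-N2 and N8-C1 break in `C[C@:4]12[N:6]=[N:7][C@H:1]([N:8]=[N:2]1)[C:5](CO)=[CH:3]2>>C[c:4]1[n:6][n:7][cH:1][c:5](CO)[cH:3]1.[N:8]#[N:2]`, what becomes of each atom?

The step drawn here, read from left to right, is a retro-Diels-Alder loss of dinitrogen from the bicyclic adduct of an azine and an alkyne.

Start with the reactant, `C[C@:4]12[CH:3]=[C:5](CO)[C@H:1]([N:7]=[N:6]1)[N:8]=[N:2]2`. C4 and C1 are its two bridgeheads, and three bridges of two atoms each run between them. N6 and N7 form one bridge, joined by a double bond, with N6 on C4 and N7 on C1. N2 and N8 form the second, also joined by a double bond, with N2 on C4 and N8 on C1. C3 and C5 form the third, again joined by a double bond, with C3 on C4 and C5 on C1. C4 bears a methyl group and C1 a hydrogen; C3 bears a hydrogen and C5 the hydroxymethyl group.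

Two bonds break, C4-N2 and N8-C1, and these are the two that tie the bridge of N2 and N8 to the bridgeheads. That bridge departs as `[N:8]#[N:2]`, and N2-N8, a double bond in the reactant, is now the triple bond of dinitrogen. The other product is `C[c:4]1[cH:3][c:5](CO)[cH:1][n:7][n:6]1`, a pyridazine with a newly aromatic six-membered ring of C4, N6, N7, C1, C5 and C3. In this ring C4-N6, C4-C3, C1-N7 and C1-C5 gain double-bond character, and C4 now bears its methyl group and two ring neighbours, C1 its hydrogen and two ring neighbours.

One level throughout, B3LYP-D3(BJ)/def2-SVP, geometries and harmonic frequencies included; 298.15 K, an ideal gas at 1 atm; in this class one molecule passes through the saddle point; each barrier is taken from the reactant at its lowest located minimum. Zero-point energy, thermal enthalpy and entropy all change on the way up; the first two changes, and minus the temperature times the third, make the electronic barrier a free energy of activation. The electronic barrier of this step, 1.2 kcal/mol, becomes 0.3 kcal/mol in free energy: the correction amounts to -0.9 kcal/mol. A lone molecule gives up neither its translation nor much of its rotation on the way up, so the entropy term stays small: -0.1 kcal/mol. Over 53 counted steps of the class: a median correction of -0.8 kcal/mol, -1.0 kcal/mol to -0.7 kcal/mol for four in five; this step's correction lies inside that range. Taking 0.8 kcal/mol off the electronic barrier of each of these steps gave the one in free energy to within 0.2 kcal/mol in at least four cases in five: the margin to keep. Checked on this step itself: 0.4 kcal/mol from the rule, 0.3 kcal/mol from the calculation, a distance of 0.1 kcal/mol, inside the margin.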